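Two bonds have to be made in `C[C:5](C)=[N+:7]=[N-:4].CC(=O)N(C)C[C:3]#[CH:6]>>CC(=O)N(C)C[C:3]1=[CH:6][C:5](C)(C)[N:7]=[N:4]1`: C5-C6 and N4-C3, and no bond is drawn as breaking outright. C5-N7 drops to a single bond, and C6-C3 goes from a triple to a double bond. As drawn, from left to right, this step is a 1,3-dipolar cycloaddition of a diazo compound to an alkyne. Partner A is `C[C:5](C)=[N+:7]=[N-:4]`, which bears N4, C5 and N7, and partner B is `[CH:6]#[C:3]CN(C)C(C)=O`, which bears C3 and C6. Before any number, the neighbours of the reacting atoms are worth reading off the drawing: C5 carries two methyl groups, C6 carries one hydrogen, and C3 carries a methylene group that leads on to the amide nitrogen. The product is a ring of five atoms.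

What has to be known? To begin with, do these changes come in one stage, or does something sit between the ends? Along the path the bonds change in one stage. Then how close must the reacting ends come at the saddle point? The optimised structure has C5-C6 at 2.24 Å and N4-C3 at 2.39 Å at the transition state. The finished ring has C5-C6 measuring 1.50 Å at the product end of the path and N4-C3 measuring 1.44 Å.

Distances alone leave the amount of bonding open, so the bond orders have to be asked. Bond orders are Wiberg bond orders in the IAO basis and charges are IAO charges, at B3LYP-D3(BJ)/def2-SVP. C5-C6 stands at 28% of its change in bond order at the transition state, and N4-C3 stands at 20% of its change in bond order. The bonds of the old framework at that point show C5-N7 with a bond order of 1.29, C6-C3 with a bond order of 2.58 and N7-N4 with a bond order of 2.28. Where, then, does this structure lie between reactant and product? This is an early transition state.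

Is this saddle point really about the two new bonds? The structure has a single imaginary frequency of 425i cm-1, and of the stretching of the two forming bonds in the imaginary mode, C5-C6 makes up 64%.

Which partner gives electrons? Partner A has given up 0.13 e of charge at the transition state, and partner B has taken up 0.13 e of charge at the transition state. Do the frontier orbitals single out that direction? The gap from the HOMO of partner A to the LUMO of partner B at B3LYP-D3(BJ)/def2-SVP, 5.8 eV, and the gap from the HOMO of partner B to the LUMO of partner A at B3LYP-D3(BJ)/def2-SVP, 5.7 eV, are about the same.

Energies come next, and their terms need fixing beforehand. The setting, unless another is named: electronic energy, ωB97M-V/def2-TZVP//B3LYP-D3(BJ)/def2-SVP, the gas phase, with a barrier measured from the complex of the two partners. What does it cost to bend each partner into shape? The electronic distortion energy of partner A at B3LYP-D3(BJ)/def2-SVP in the gas phase, 14.2 kcal/mol, is larger than that of partner B, 7.4 kcal/mol. What pays for that bending? The attraction between the bent partners enters the balance: the 14.2 kcal/mol of electronic energy to distort partner A, the 7.4 kcal/mol of electronic energy to distort partner B and the electronic interaction energy of -14.6 kcal/mol between them add up to the barrier of 7.0 kcal/mol in electronic energy above the separated molecules at B3LYP-D3(BJ)/def2-SVP in the gas phase.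

How high is the climb from the complex itself? The calculation puts it at a 14.6 kcal/mol barrier in electronic energy above the complex of the two partners at ωB97M-V/def2-TZVP//B3LYP-D3(BJ)/def2-SVP in the gas phase. And where does the step end? The path closes with a -57.6 kcal/mol reaction energy in electronic energy between the minima at the two ends of the path at ωB97M-V/def2-TZVP//B3LYP-D3(BJ)/def2-SVP in the gas phase.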